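`CO[C:6](=[CH2:3])[CH-:1][N+:9](C1OCCO1)=[CH2:4]`

The bond to make is C4-C3, in `CO[C:6](=[CH2:3])[CH-:1][N+:9](C1OCCO1)=[CH2:4]>>CO[C:6]1=[CH:1][N:9](C2OCCO2)[CH2:4][CH2:3]1`. Nothing is drawn as breaking outright. N9-C4 drops to a single bond. C6-C3 drops to a single bond. C1-C6 gains double-bond character. The formal charges on N9 and C1 are gone in the product, and a new ring closes through C3 and C4.

As drawn, from left to right, this step is a 1,5-electrocyclisation of a C-vinyl azomethine ylide.

Now the open questions. How high is the climb to the saddle point? Which kind of energy am I quoting? Where does my count begin?

I commit to a setting: the setting, unless another is named: electronic energy, ωB97M-V/def2-TZVP//B3LYP-D3(BJ)/def2-SVP, the gas phase, with a barrier measured from the reactant at its lowest located minimum. I start with the bare electronic energy, and the calculation gives a 9.0 kcal/mol barrier at ωB97M-V/def2-TZVP//B3LYP-D3(BJ)/def2-SVP in the gas phase, in electronic energy, above the reactant at its lowest located minimum.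

The next term brings me to an 8.9 kcal/mol barrier at ωB97M-V/def2-TZVP//B3LYP-D3(BJ)/def2-SVP in the gas phase, in electronic energy with zero-point energy, above the reactant at its lowest located minimum.

After that I land on an 8.4 kcal/mol barrier at ωB97M-V/def2-TZVP//B3LYP-D3(BJ)/def2-SVP in the gas phase, in enthalpy, above the reactant at its lowest located minimum.

Next, with every mode harmonic, I write down a 9.7 kcal/mol barrier at ωB97M-V/def2-TZVP//B3LYP-D3(BJ)/def2-SVP in the gas phase, in free energy (harmonic, 1 atm), above the reactant at its lowest located minimum.

Then I change the treatment of the low modes. Low modes after Grimme means that each vibration's entropy lies between that of a harmonic oscillator and that of a free rotor, the softer vibration lying closer to the rotor, while zero-point energy and enthalpy stay harmonic. On that treatment I find a 9.4 kcal/mol barrier at ωB97M-V/def2-TZVP//B3LYP-D3(BJ)/def2-SVP in the gas phase, in free energy (low modes after Grimme, 1 atm), above the reactant at its lowest located minimum.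

The last switch is the standard state, and harmonic modes give a 9.7 kcal/mol barrier at ωB97M-V/def2-TZVP//B3LYP-D3(BJ)/def2-SVP in the gas phase, in free energy (harmonic, 1 M), above the reactant at its lowest located minimum. The Grimme treatment gives a 9.4 kcal/mol barrier at ωB97M-V/def2-TZVP//B3LYP-D3(BJ)/def2-SVP in the gas phase, in free energy (low modes after Grimme, 1 M), above the reactant at its lowest located minimum.

Now the starting point. The reactant is one molecule, with no partner. The minimum at the reactant end of the path is a starting point of its own, and from there the calculation arrives at a 7.5 kcal/mol barrier at ωB97M-V/def2-TZVP//B3LYP-D3(BJ)/def2-SVP in the gas phase, in electronic energy, above the minimum at the reactant end of the path.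

Where does the step lead? The computed step has a reaction energy of -42.7 kcal/mol at B3LYP-D3(BJ)/def2-SVP in the gas phase, in electronic energy, between the minima at the two ends of the path. It also has a reaction energy of -50.3 kcal/mol at ωB97M-V/def2-TZVP//B3LYP-D3(BJ)/def2-SVP in the gas phase, in electronic energy, between the minima at the two ends of the path.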